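I start with the groups on the reacting atoms in `COC(=O)c1ccc([C:3](/[CH:4]=[CH:8]\[CH:5]=[CH2:6])=[CH2:9])cc1>>COC(=O)c1ccc([C:3]2=[CH:4][CH:8]=[CH:5][CH2:6][CH2:9]2)cc1`. C3 carries the benzene ring, and the ester group stands para to C3 on that ring. C9 is a methylene end on C3. C6 is a methylene end on C5. C4, C8 and C5 each carry one hydrogen. The carbon chain runs C9, C3, C4, C8, C5, C6, with double bonds at C3-C9, C4-C8 and C5-C6. C6-C9 is the one new bond, so a ring of six carbons closes. C3-C9, C4-C8 and C5-C6 each drop to a single bond. C3-C4 and C5-C8 each rise to a double bond.

As drawn, from left to right, this step is a 6 pi electrocyclic ring closure.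

The saddle point and the minima on both sides were optimised at B3LYP-D3(BJ)/def2-SVP. Every other level I use is a single point on those structures. I have two questions. How high is the barrier at the level of the optimisation? How far does the number differ from level to level?

Unless something else is named, barriers are counted from the reactant at its lowest located minimum and given in electronic energy, in the gas phase, at B3LYP-D3(BJ)/def2-SVP. I begin with the level of the optimisation. The climb to the saddle point comes out as a 24.0 kcal/mol barrier above the reactant at its lowest located minimum, in electronic energy at B3LYP-D3(BJ)/def2-SVP in the gas phase. The step as a whole has a reaction energy that comes to -21.9 kcal/mol between the reactant and the product, each at its lowest located minimum, in electronic energy at B3LYP-D3(BJ)/def2-SVP in the gas phase.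

Now I go through the functionals, beginning with PBE0-D3(BJ)/def2-TZVP. Here the climb comes out as a 23.2 kcal/mol barrier above the reactant at its lowest located minimum, in electronic energy at PBE0-D3(BJ)/def2-TZVP//B3LYP-D3(BJ)/def2-SVP in the gas phase. For the whole step I get a reaction energy that comes to -24.8 kcal/mol between the reactant and the product, each at its lowest located minimum, in electronic energy at PBE0-D3(BJ)/def2-TZVP//B3LYP-D3(BJ)/def2-SVP in the gas phase. Set against B3LYP-D3(BJ)/def2-SVP, PBE0-D3(BJ)/def2-TZVP//B3LYP-D3(BJ)/def2-SVP moves the barrier, counted from the reactant at its lowest located minimum, by 0.8 kcal/mol: the two values count as about the same; both barriers are in electronic energy in the gas phase.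

I take M06-2X/6-31G(d) next. The saddle point stands at a 25.6 kcal/mol barrier above the reactant at its lowest located minimum, in electronic energy at M06-2X/6-31G(d)//B3LYP-D3(BJ)/def2-SVP in the gas phase. The whole step has a reaction energy that comes to -24.8 kcal/mol between the reactant and the product, each at its lowest located minimum, in electronic energy at M06-2X/6-31G(d)//B3LYP-D3(BJ)/def2-SVP in the gas phase. Set against B3LYP-D3(BJ)/def2-SVP, M06-2X/6-31G(d)//B3LYP-D3(BJ)/def2-SVP raises the barrier, counted from the reactant at its lowest located minimum, by 1.6 kcal/mol; both barriers are in electronic energy in the gas phase.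

On to ωB97M-V/def2-TZVP. The calculation puts the saddle point at a 27.1 kcal/mol barrier above the reactant at its lowest located minimum, in electronic energy at ωB97M-V/def2-TZVP//B3LYP-D3(BJ)/def2-SVP in the gas phase. The step as a whole comes with a reaction energy that comes to -22.8 kcal/mol between the reactant and the product, each at its lowest located minimum, in electronic energy at ωB97M-V/def2-TZVP//B3LYP-D3(BJ)/def2-SVP in the gas phase. Set against B3LYP-D3(BJ)/def2-SVP, ωB97M-V/def2-TZVP//B3LYP-D3(BJ)/def2-SVP raises the barrier, counted from the reactant at its lowest located minimum, by 3.1 kcal/mol; both barriers are in electronic energy in the gas phase.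

Two levels remain, and they differ in basis set. I take ωB97X-D/def2-SVP now. This single point yields a 26.2 kcal/mol barrier above the reactant at its lowest located minimum, in electronic energy at ωB97X-D/def2-SVP//B3LYP-D3(BJ)/def2-SVP in the gas phase. For the whole step it yields a reaction energy that comes to -26.1 kcal/mol between the reactant and the product, each at its lowest located minimum, in electronic energy at ωB97X-D/def2-SVP//B3LYP-D3(BJ)/def2-SVP in the gas phase. Set against B3LYP-D3(BJ)/def2-SVP, ωB97X-D/def2-SVP//B3LYP-D3(BJ)/def2-SVP raises the barrier, counted from the reactant at its lowest located minimum, by 2.2 kcal/mol; both barriers are in electronic energy in the gas phase.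

I finish with ωB97X-D/6-311+G(d,p). The saddle point stands at a 27.2 kcal/mol barrier above the reactant at its lowest located minimum, in electronic energy at ωB97X-D/6-311+G(d,p)//B3LYP-D3(BJ)/def2-SVP in the gas phase. The whole step has a reaction energy that comes to -22.9 kcal/mol between the reactant and the product, each at its lowest located minimum, in electronic energy at ωB97X-D/6-311+G(d,p)//B3LYP-D3(BJ)/def2-SVP in the gas phase. Set against B3LYP-D3(BJ)/def2-SVP, ωB97X-D/6-311+G(d,p)//B3LYP-D3(BJ)/def2-SVP raises the barrier, counted from the reactant at its lowest located minimum, by 3.2 kcal/mol; both barriers are in electronic energy in the gas phase.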